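`O=[C:11]1[O:2][C@@H:1]2[CH:9]=[CH:4][C@@:8]1(F)[C:3](C(F)F)=[CH:6]2`

Two bonds have to break here, C8-C11 and C1-O2, in `O=[C:11]1[O:2][C@@H:1]2[CH:9]=[CH:4][C@@:8]1(F)[C:3](C(F)F)=[CH:6]2>>O=[C:11]=[O:2].FC(F)[c:3]1[c:8](F)[cH:4][cH:9][cH:1][cH:6]1`. No new link between separate atoms has to form. I take the reactant apart on its labels: `O=[C:11]1[O:2][C@@H:1]2[CH:9]=[CH:4][C@@:8]1(F)[C:3](C(F)F)=[CH:6]2`. C1 and C8 are the two bridgeheads. C1 carries a hydrogen and is bonded to O2, C9 and C6. C8 carries the fluorine and is bonded to C11, C4 and C3. Three bridges of two atoms each run between them: O2 and C11, C9 and C4, C6 and C3. Every ring in the drawing has six atoms. C11 is the carbonyl carbon of the ester bridge. C3 holds the difluoromethyl group. C3-C6 is drawn double, and so is C4-C9. C3 and C8 are bonded to each other, so the fluorine and the difluoromethyl group stand on neighbouring carbons. They are still neighbours in `FC(F)[c:3]1[c:8](F)[cH:4][cH:9][cH:1][cH:6]1`.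

Now I sort the atoms. C11, O2 and the carbonyl oxygen leave as `O=[C:11]=[O:2]`, and O2-C11 rises to a double bond. The six carbons C1, C9, C4, C8, C3 and C6 remain as one ring, the benzene ring of the other product. C1 gives up O2. C8 gives up C11.

The step drawn here, read from left to right, is a retro-Diels-Alder loss of carbon dioxide from the bicyclic adduct of a 2-pyrone and an alkyne.

I need numbers now, and I fix my terms for them: unless something else is named, an energy here is an electronic energy at B3LYP-D3(BJ)/def2-SVP in the gas phase, and a barrier is counted from the minimum at the reactant end of the path. For the bonds, the bond orders are of Wiberg's kind, in the IAO basis and the charges are IAO charges.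

I look at C8-C11 and C1-O2 at a point near the reactant end. In the calculation, 5% into the stretch of the path in which the bonds change, the electronic energy at B3LYP-D3(BJ)/def2-SVP in the gas phase stands at 4.6 kcal/mol above the minimum at the reactant end of the path; C8-C11 is 1.60 Å long (bond order 0.82), C1-O2 is 1.61 Å long (0.79).

Where does the transition state lie? The transition state lies at 34% of the stretch of the path in which the bonds change.

How high does it stand? The climb to it comes to a 13.6 kcal/mol barrier in electronic energy above the minimum at the reactant end of the path at B3LYP-D3(BJ)/def2-SVP in the gas phase, beside an 18.5 kcal/mol barrier in electronic energy above the minimum at the reactant end of the path at ωB97M-V/def2-TZVP//B3LYP-D3(BJ)/def2-SVP in the gas phase.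

How far have the two breaking bonds changed at that point? The two breaking bonds have made 39% of their change in bond order at the transition state, on average: by that measure (under 40% early, over 60% late) it is early; where it lies on the way, in per cent of the stretch, is another measure. The path has a single stage.

I go on to C8-C11 and C1-O2 at a point past the saddle. 96% into the stretch of the path in which the bonds change, the electronic energy at B3LYP-D3(BJ)/def2-SVP in the gas phase stands at 25.5 kcal/mol below the minimum at the reactant end of the path; C8-C11 is 2.35 Å long (bond order 0.08), C1-O2 is 2.32 Å long (0.03).

At 96% of that stretch the path is not yet at its end: the energy there lies 32.1 kcal/mol above the minimum at the product end of the path. The step comes with a reaction energy in electronic energy between the minima at the two ends of the path at B3LYP-D3(BJ)/def2-SVP in the gas phase that comes to -57.6 kcal/mol.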